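In `C[C:2](=[CH2:7])[CH2:8][O:6][C:5](C(F)(F)F)=[NH:1]>>C[C:2]([CH2:7][NH:1][C:5](C(F)(F)F)=[O:6])=[CH2:8]`, the bond to be made is N1-C7 and the bond to be broken is O6-C8. The step drawn here, read from left to right, is a [3,3]-sigmatropic rearrangement of an allylic imidate to an amide (the Overman type). The molecule on the left, `[CH2:7]=[C:2](C)[CH2:8][O:6][C:5](=[NH:1])C(F)(F)F`, is the imidate: O6 joins the methylene carbon C8 to C5, and N1 is the imine nitrogen on C5, carrying one hydrogen. C5 also bears the trifluoromethyl group. C2, the alkene carbon bonded to C8, bears a methyl group, and its double bond runs to C7, a methylene end. The six atoms N1, C5, O6, C8, C2 and C7 form an open chain in this molecule, with N1 and C7 as its two ends and O6-C8 as its middle bond. The molecule on the right, `[CH2:8]=[C:2](C)[CH2:7][NH:1][C:5](=[O:6])C(F)(F)F`, is the amide: N1 links C5 to C7 and carries one hydrogen, and O6 is the carbonyl oxygen on C5. Across the step, C5-O6 rises to a double bond and N1-C5 drops to a single bond. C2-C7 drops to a single bond and C8-C2 rises to a double bond. C8 is the methylene end of the alkene in the amide, and C7 is a methylene between N1 and C2. The energies are electronic, in the gas phase; both levels are run on one set of geometries, from B3LYP-D3(BJ)/def2-SVP; each reaction energy is taken between the reactant and the product, each at its lowest located minimum. The reaction energy of this step is -19.6 kcal/mol at B3LYP-D3(BJ)/def2-SVP, -17.4 kcal/mol at ωB97M-V/def2-TZVP, a shift of +2.2 kcal/mol. For this class (279 counted steps), the median shift is +2.6 kcal/mol, with eight of ten between +0.6 kcal/mol and +4.7 kcal/mol; among those counted, this step lies inside that span. For a further step in this class, the estimate of the reaction energy at ωB97M-V/def2-TZVP is the value at B3LYP-D3(BJ)/def2-SVP plus 2.6 kcal/mol, with a margin of 2.1 kcal/mol (how far the span above reaches from its median); it is the shift's spread that the margin measures: how near either level comes to the true value is another matter. On this step: -19.6 kcal/mol plus 2.6 kcal/mol gives -17.0 kcal/mol, where ωB97M-V/def2-TZVP gives -17.4 kcal/mol, a gap of 0.4 kcal/mol, inside the margin.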